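`[BH3-:5][NH3+:9].COc1ccccc1[C:4](C(F)(F)F)=[O:2]`

Two bonds have to be made, H9-O2 and H5-C4, and two have to be broken, H9-N9 and B5-H5, in the reaction `[BH3-:5][NH3+:9].COc1ccccc1[C:4](C(F)(F)F)=[O:2]>>[BH2:5][NH2:9].COc1ccccc1[C@@H:4](C(F)(F)F)[OH:2]`. As drawn, from left to right, this step is a transfer of two hydrogens from an amine borane to a carbonyl group. In the amine borane, B5 carries H5 and two further hydrogens, N9 carries H9 and two further hydrogens, and the drawing places a formal negative charge on B5 and a formal positive charge on N9. The carbonyl partner is an aryl trifluoromethyl ketone. Its carbonyl carbon C4 is double-bonded to O2 and also carries a trifluoromethyl group and a benzene ring, and the ring carbon adjacent to the point of attachment bears a methoxy group. H5 passes from B5 to C4, and H9 passes from N9 to O2, in the same step. C4-O2 drops to a single bond. In the alcohol product, O2 belongs to a hydroxyl group with H9 on it. C4 now has four different substituents: the former H5, the hydroxyl group, the trifluoromethyl group and the aryl ring. The product is drawn as one stereoisomer, with a defined configuration at C4. In the boron-nitrogen product, B5 and N9 each carry two hydrogens, and neither atom has a formal charge. All barriers rest on electronic energies from B3LYP-D3(BJ)/def2-SVP; each barrier stands above the separated molecules; a solvent model enters by single points alone, on the geometries optimised in the gas phase. This step's barrier stands at 3.8 kcal/mol in a conductor-like polarizable continuum model of acetonitrile and at 5.1 kcal/mol in the SMD (solvation model based on density) continuum model of acetonitrile; the shift with the change of model is +1.3 kcal/mol. Among the steps counted for the class, 292 in all, the shifts centre on a median of +1.4 kcal/mol, with eight of ten inside +1.1 kcal/mol to +1.6 kcal/mol; this step belongs to those counted and lies within that span. With a further step of the class in view, the estimate of the barrier in the SMD model of acetonitrile is the value in the conductor-like model of acetonitrile plus 1.4 kcal/mol; the margin that goes with the estimate is 0.3 kcal/mol (so far does the span reach from its median); the margin speaks of the shift alone and leaves open whether either model is right. With this step's own numbers the rule reads 3.8 kcal/mol plus 1.4 kcal/mol, or 5.2 kcal/mol; computed in the SMD model of acetonitrile, the barrier is 5.1 kcal/mol, a distance of 0.1 kcal/mol, inside the margin; without the 1.4 kcal/mol of the rule the gap is 1.3 kcal/mol.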